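`COc1cc(N2C(=O)NCCC[C@H]2C)c2c(ccc[n:9]2)c1.C=C[CH2:7][Br:4]`

Let us put two bonds on the board, N9-C7 and C7-Br4, beside the step as drawn: `COc1cc(N2C(=O)NCCC[C@H]2C)c2c(ccc[n:9]2)c1.C=C[CH2:7][Br:4]>>C=C[CH2:7][n+:9]1cccc2cc(OC)cc(N3C(=O)NCCC[C@H]3C)c21.[Br-:4]`. N9-C7 forms and C7-Br4 breaks. Read left to right, the step is a halide displacement at carbon by the ring nitrogen of a pyridine-type heteroarene.

Now we look at what sits around the reacting atoms. N9 is a ring atom in a fused pair of six-membered rings, and in the reactant it bears no substituent. One of its two ring neighbours is a fusion carbon, and the next carbon along bears a nitrogen of a cyclic urea. That urea ring has seven members, and a methyl group sits on its stereocentre, the ring carbon joined to that same nitrogen. A methoxy group sits on the same carbocyclic ring. On the other partner, C7 is a methylene carbon with Br4 on one side and a vinyl group on the other. In the product, N9 carries a formal positive charge and Br4 stands alone as bromide.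

So we have four questions on the board. How long are N9-C7 and C7-Br4 at the transition state? How much bond does each carry there? Which partner gives up charge? How high is the barrier?

The optimised structure has lengths of 1.95 Å for N9-C7 and 2.62 Å for C7-Br4 at the transition state. Beside those lengths we set the two other pictures, with C7-Br4 at 1.97 Å at the reactant end of the path and N9-C7 at 1.50 Å at the product end of the path.

Next, a word on terms: Wiberg bond orders and charges come from GFN2-xTB. We read an N9-C7 bond order of 0.38 at the transition state and a C7-Br4 bond order of 0.41.

And the charge between the partners? The substrate has given up charge at the transition state, and the allyl bromide has taken up charge at the transition state.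

That leaves the height. One convention for the energies: the zero is the separated molecules, the scale gas-phase electronic energy, unless said otherwise. The neural network potential OrbMol v2 gave energies and geometries alike. The calculation gives a barrier of 24.7 kcal/mol. Only one starting conformer was followed. The potential was trained to reproduce ωB97M-V/def2-TZVPD results.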